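Notes to self, enal plus cyclobutene. Start with the drawing. The first partner is `C/[CH:8]=[CH:2]/[CH:7]=[O:5]`. A methyl group sits on C8, and C8 is double-bonded to C2. C2 is joined to C7, and C7 holds one hydrogen and the carbonyl oxygen O5. So C8 and O5 are the two ends of a four-atom unit, and C2 and C7 are its inner carbons. The second partner is `C1C[CH:1]=[CH:3]1`, a four-membered ring. Its double bond runs between C1 and C3, each of these carbons bears one hydrogen, and each has a ring methylene as its neighbour. O5 has no substituent beyond C7, and the methyl group on C8 is the only group on the four-atom unit.

The whole change as drawn is `C/[CH:8]=[CH:2]/[CH:7]=[O:5].C1C[CH:1]=[CH:3]1>>C[C@@H:8]1[CH:2]=[CH:7][O:5][C@H:1]2CC[C@@H:3]12`. Two bonds form, C8-C3 and O5-C1. C8-C2 drops to a single bond, C7-O5 drops to a single bond, C3-C1 drops to a single bond, and C2-C7 rises to a double bond. A new ring of six atoms closes through C8, C2, C7, O5, C1 and C3, fused to the four-membered ring at C1 and C3. In the product C1 carries O5 and C3 carries C8.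

The bonds give no fork here, as both paths make these same two. The paths go by name instead. On the exo path the rest of the dienophile's ring, the ring that holds C3 and C1, points away from C2 and C7, and the product side is `C[C@@H:8]1[CH:2]=[CH:7][O:5][C@H:1]2CC[C@@H:3]12`. On the endo path that ring points towards C2 and C7, and the product side is `C[C@H:8]1[CH:2]=[CH:7][O:5][C@H:1]2CC[C@H:3]21`. As drawn, the two products differ in the configuration at C8.

The forecaster reasoned that the dienophile would offer no polar group to tell the approaches apart. It thought that the two ring methylene carbons would do that job. It expected that their hydrogens would make a weak attractive contact with the pi cloud around C2 and C7 on the endo path. The forecaster judged that the methyl group on C8 would make no strong distinction between the paths. The forecaster expected that the endo path would have the lower barrier.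

Unless something else is named, barriers are counted from the separated molecules and given in electronic energy, in the gas phase, at ωB97M-V/def2-TZVP//B3LYP-D3(BJ)/def2-SVP. Now the two barriers. The blind forecast that the endo path would have the lower barrier does not hold: the barrier in electronic energy above the separated molecules at ωB97M-V/def2-TZVP//B3LYP-D3(BJ)/def2-SVP in the gas phase on the endo path, 21.4 kcal/mol, and that on the exo path, 22.2 kcal/mol, are about the same.

Between the two paths, the endo path and the exo path lie too close to name a winner. As a gap, the barrier in electronic energy above the separated molecules at ωB97M-V/def2-TZVP//B3LYP-D3(BJ)/def2-SVP in the gas phase of the exo path and that of the endo path lie 0.8 kcal/mol apart, which counts as about the same.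

Next question: how far along is each path at its saddle point? The bond orders are of Wiberg's kind, in the IAO basis and the charges are IAO charges, at B3LYP-D3(BJ)/def2-SVP. On position, the transition state is early in both paths.

Now exo and endo side by side at the forming bonds and their end atoms. Here the two paths are about the same in the share of its change in bond order that C8-C3 has made, the share of its change in bond order that O5-C1 has made, the charge on C8, the charge on O5, the charge on C3 and the charge on C1, all at the transition state.

Then the far side of the path, the two products drawn above. For these, the reaction energy in electronic energy between the separate, relaxed molecules of the two sides at ωB97M-V/def2-TZVP//B3LYP-D3(BJ)/def2-SVP in the gas phase on the endo path, -32.9 kcal/mol, and that on the exo path, -33.4 kcal/mol, are about the same.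

One check remains, the barriers at the level of the geometries. Here the barrier in electronic energy above the separated molecules at B3LYP-D3(BJ)/def2-SVP in the gas phase on the endo path, 15.6 kcal/mol, and that on the exo path, 16.0 kcal/mol, are about the same.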